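How far along its path does the saddle point of this step lie, and does that go with the other steps of its class?

Let us begin at the reactant end of the path, where every bond is still as drawn in the two starting molecules. The whole step reads `O=c1o[cH:1][cH:2][cH:3][cH:6]1.CC(=O)O[CH:8]=[C:7](C)C>>CC(=O)O[C@H:8]1[C@@H:1]2OC(=O)[C@@H:6]([CH:3]=[CH:2]2)[C:7]1(C)C`. The step drawn here, read from left to right, is a Diels-Alder reaction of a 2-pyrone with an alkene.

Take the pyrone, `O=c1o[cH:1][cH:2][cH:3][cH:6]1`, on its own. It is a six-membered ring of five carbons and one oxygen, and it is a cyclic ester, a lactone. Going round from the ring oxygen, you meet C1, C2, C3 and C6, and C6 is bonded to the carbonyl carbon, which closes the ring back onto the oxygen. Each of these four carbons carries one hydrogen. C1 stands next to the ring oxygen, and C6 stands next to the carbonyl group. As drawn, the ring has its carbon-carbon double bonds at C2-C1 and C6-C3.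

Now the alkene, `CC(=O)O[CH:8]=[C:7](C)C`. Its double bond joins C8 and C7. C8 carries one hydrogen and the oxygen of an acetate group. C7 carries two methyl groups and no hydrogen.

Two bonds form in this step: C6-C7 and C1-C8. The ring carbon beside the carbonyl group thus bonds to the carbon with the two methyl groups, and the ring carbon beside the ring oxygen bonds to the carbon with the acetate group. No bond breaks. In the drawing, C7-C8 drops to a single bond, C2-C1 drops to a single bond, C6-C3 drops to a single bond, and C3-C2 rises to a double bond.

The product is `CC(=O)O[C@H:8]1[C@@H:1]2OC(=O)[C@@H:6]([CH:3]=[CH:2]2)[C:7]1(C)C`. In it, C1 and C6 are linked by three bridges of two atoms each: C2 and C3 with their double bond, the ring oxygen and the carbonyl carbon of the lactone, and C8 and C7. A new six-membered carbon ring runs through C1, C2, C3, C6, C7 and C8. The acetate group stays on C8, and the two methyl groups stay on C7.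

So how far have C6-C7 and C1-C8 come at the saddle point between those two ends?

Counted from the complex of the two partners, the energies are electronic, at B3LYP-D3(BJ)/def2-SVP in the gas phase; how far a bond has come is measured by the share made of its change in Wiberg bond order from end to end of the path. 28.0 kcal/mol is the barrier, -11.6 kcal/mol the reaction energy. At the saddle point C6-C7 measures 2.32 Å (bond order 0.33) and C1-C8 measures 2.10 Å (bond order 0.44). At the saddle point the two forming bonds have come 41% of their way on the mean; its class, 181 steps computed alike, has a median of 40%, with eight of ten from 37% to 43%: this step lies inside that span. Cut in two at their median reaction energy, -14.4 kcal/mol, these steps stand so: the more downhill half has its saddle points at a median of 40%, the other half at 41%: within a point of each other: in this class the two halves do not part; this step is of the less downhill half. Beside two other classes computed alike, from the most downhill on, each with its median reaction energy and the median of how far the bonds have come at its saddle points: 58 steps of the kind a 1,3-dipolar cycloaddition of an azomethine imine to an alkyne: -58.4 kcal/mol, 24%; this step's own class, 181 steps: -14.4 kcal/mol, 40%; 328 steps of the kind a loss of dinitrogen from a 2,5-disubstituted tetrazole to a nitrile imine: +20.2 kcal/mol, 68%. A next step of this step's class has 3 points to allow for around the class's median: eight of ten or more of its steps keep within that. This step's reaction energy is better taken from ωB97M-V/def2-TZVP, which on the same geometries gives -20.7 kcal/mol. At ωB97M-V/def2-TZVP the median reaction energy for this step's class would be about -21 kcal/mol in place of -14.4 kcal/mol.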